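`COC[N:5]=[N+:6]=[N-:8].COCC[C:3]#[CH:2]`

The question is how high the barrier of one azide-alkyne cycloaddition stands when the group on N5 is exchanged across four members, and which other quantity changes from member to member along with that barrier.

The answer starts with the atoms as drawn. The alkyne is `[CH:2]#[C:3]CCOC` in all four members. Its terminal carbon C2 bears a hydrogen, and its internal carbon C3 bears a chain of two methylene groups that ends in a methoxy group. The azide has three nitrogens in a row: N5 bears the varied group, N6 stands in the centre, and N8 is the terminal nitrogen, bonded to N6 alone. The azides are `COCN=[N+]=[N-]` in the methoxymethyl member, `CCN=[N+]=[N-]` in the ethyl member, `CN=[N+]=[N-]` in the methyl member and `C=CCN=[N+]=[N-]` in the allyl member.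

For the methoxymethyl member the reaction is drawn as `COC[N:5]=[N+:6]=[N-:8].COCC[C:3]#[CH:2]>>COCC[c:3]1[n:8][n:6][n:5](COC)[cH:2]1`. Two bonds form, N5-C2 and N8-C3, and the same two form in every member. The product `COCC[c:3]1[cH:2][n:5](COC)[n:6][n:8]1` has a ring of five atoms: N5, N6, N8, C3 and C2. In that ring C2 keeps its hydrogen and is bonded to N5, while C3 keeps the chain and is bonded to N8. The varied group stays on N5 from start to finish, and nothing leaves.

The change between members therefore stands directly on a reacting atom. In all four, the atom of the group that is bonded to N5 is a carbon. In the methyl member that carbon bears three hydrogens. In the other three it is a methylene carbon, and the members differ in what is attached to it: an oxygen in the methoxymethyl member, a methyl carbon in the ethyl member, and a carbon of a carbon-carbon double bond in the allyl member. As drawn, the groups fall into three kinds. The ethyl and methyl groups are saturated and hold carbon and hydrogen alone, the allyl group holds a double bond, and the methoxymethyl group holds an oxygen.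

From these drawings one can form an expectation before any energy is known. The forecaster reasoned that the barrier would depend mostly on how easily the azide bends and on how polarizable and electron-rich its terminus would be. The forecaster argued that the oxygen of the methoxymethyl group would pull electron density from the azide. It mistook N5 for partially positive, though the substituted nitrogen of an azide is partially negative, and judged that a partially positive N5 would tolerate the loss of linearity better, so that this member should have the lowest barrier. The allyl member should come next, with a double bond that would withdraw mildly and a pi system that could interact weakly with the alkyne. The ethyl member was expected to stand above the methyl member, since its extra carbon should donate a little more electron density and should get in the way at the forming N5-C2 bond. The expected order of rising barriers was therefore methoxymethyl, allyl, methyl, ethyl.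

To put the members on one scale, note that unless something else is named, an energy here is an electronic energy at ωB97M-V/def2-TZVP on geometries from B3LYP-D3(BJ)/def2-SVP in the gas phase and a barrier is counted from the separated molecules.

The four barriers in sequence: the blind forecast that the barriers would rise in the order the methoxymethyl member, the allyl member, the methyl member and the ethyl member holds as far as the calculation tells them apart: in rising order of the barrier in electronic energy above the separated molecules at ωB97M-V/def2-TZVP//B3LYP-D3(BJ)/def2-SVP in the gas phase: the methyl member, 20.2 kcal/mol, and the allyl member, 20.8 kcal/mol, and the methoxymethyl member, 20.8 kcal/mol, about the same; the ethyl member, 22.0 kcal/mol. Across the series the calculation has a range of 1.8 kcal/mol between the lowest and the highest value of the barrier in electronic energy above the separated molecules at ωB97M-V/def2-TZVP//B3LYP-D3(BJ)/def2-SVP in the gas phase in the series. A second set of barriers belongs to the geometry calculations themselves, and it spans a range of 1.5 kcal/mol between the lowest and the highest value of the barrier in electronic energy above the separated molecules at B3LYP-D3(BJ)/def2-SVP in the gas phase in the series.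

Does the energy of the whole reaction change from member to member along with the barrier? For the four complete reactions, in rising order of the reaction energy in electronic energy between the separate, relaxed molecules of the two sides at ωB97M-V/def2-TZVP//B3LYP-D3(BJ)/def2-SVP in the gas phase: the ethyl member, -76.1 kcal/mol, and the methyl member, -76.1 kcal/mol, and the allyl member, -75.9 kcal/mol, and the methoxymethyl member, -75.2 kcal/mol, about the same.

The next quantities describe the transition state itself, and they need one convention: the charges are IAO charges and the bond orders are of Wiberg's kind, in the IAO basis, at B3LYP-D3(BJ)/def2-SVP. As to its place on the path, the transition state is early in all four members.

How far have the two new bonds come in each member? N5-C2 has made 23% of its change in bond order at the transition state of the methoxymethyl member, and N8-C3 has made 22% of its change in bond order. For the ethyl group, N5-C2 has made 23% of its change in bond order at the transition state of the ethyl member, and N8-C3 has made 21% of its change in bond order. With the methyl group, N5-C2 has made 22% of its change in bond order at the transition state of the methyl member, and N8-C3 has made 21% of its change in bond order. With the allyl group, N5-C2 has made 22% of its change in bond order at the transition state of the allyl member, and N8-C3 has made 22% of its change in bond order. The pair of bonds can also be read member by member, and the methyl member serves as one case: N5-C2 and N8-C3 are about equally far along at the transition state of the methyl member.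

The remaining quantity is the charge on the reacting atoms. The nitrogen that bears the varied group comes up for comparison across all four members: in rising order of the charge on N5 at the transition state: the methoxymethyl member, -0.23 e; the allyl member, -0.20 e, and the ethyl member, -0.20 e, and the methyl member, -0.19 e, about the same. Three of the atoms at the other positions of the forming ring are taken one member at a time. The methoxymethyl member has C2 with a charge of -0.21 e at the transition state of the methoxymethyl member, C3 with a charge of -0.04 e and N8 with a charge of -0.16 e. The ethyl member shows C2 with a charge of -0.22 e at the transition state of the ethyl member, C3 with a charge of -0.04 e and N8 with a charge of -0.17 e. The methyl member has C2 with a charge of -0.21 e at the transition state of the methyl member, C3 with a charge of -0.04 e and N8 with a charge of -0.17 e. The allyl member carries C2 with a charge of -0.20 e at the transition state of the allyl member, C3 with a charge of -0.04 e and N8 with a charge of -0.18 e.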